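The forecaster could see the structures, the bonds that change, the level, the medium and what was asked. It could see no number of the calculation. I start where it started, with the drawing. The step as drawn is `CC[C:7]#[N+:6][N-:4]C.COC[C:1]#[CH:5]>>CC[c:7]1[n:6][n:4](C)[cH:5][c:1]1COC`. As drawn, from left to right, this step is a 1,3-dipolar cycloaddition of a nitrile imine to an alkyne. Partner A is `CC[C:7]#[N+:6][N-:4]C`, which bears N4, N6 and C7, and partner B is `[CH:5]#[C:1]COC`, which bears C1 and C5.

I read partner A first. Its reacting core is a chain of three atoms: C7, N6 and N4. C7 is joined to N6 by a triple bond as drawn. N6 stands in the middle and carries the formal positive charge. N4 carries the formal negative charge. An ethyl group stands on C7. A methyl group stands on N4.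

Now partner B. C1 and C5 share a triple bond. C5 is the terminal carbon and bears a hydrogen. C1 bears the methoxymethyl group.

Which bonds must form? Two: C7-C1 and N4-C5. So C7 goes to the substituted alkyne carbon, and N4 goes to the terminal one. I check the product. It holds a five-membered ring of three carbons and two nitrogens. The ethyl, methyl and methoxymethyl groups all stay on that ring. That much is plain from the drawing.

Now the forecaster's reasoning, as I follow it. The forecaster thought the dipole reactive and high in energy. The forecaster thought the alkyne a good partner for it. It expected the ring closure to be strongly exothermic. The forecaster reasoned that a strongly exothermic step from a preassociated complex should keep the barrier down. It thought the alkyl and ether groups would give no strong electronic acceleration. It reasoned that the barrier would get no further help from the substituents.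

The forecaster argued that the same exothermic character should put the transition state early. It pictured the dipole only partly bent and the alkyne still close to linear.

The forecaster reasoned that C7 would carry the larger coefficient for attack on the alkyne. It reasoned that N4 would be the softer end. The forecaster thought the methoxymethyl group too weak to set the two alkyne carbons much apart. It expected C7-C1 to be clearly shorter than N4-C5 at the transition state.

That is the whole of the forecast. I turn to the calculation and take one question at a time.

How high is the climb? Unless something else is named, barriers are counted from the complex of the two partners and given in electronic energy, in the gas phase, at ωB97M-V/def2-TZVP//B3LYP-D3(BJ)/def2-SVP. The calculation gives an 8.9 kcal/mol barrier in electronic energy above the complex of the two partners at ωB97M-V/def2-TZVP//B3LYP-D3(BJ)/def2-SVP in the gas phase. The blind forecast of 13.0 kcal/mol for the barrier in electronic energy above the complex of the two partners at ωB97M-V/def2-TZVP//B3LYP-D3(BJ)/def2-SVP in the gas phase proved 4.1 kcal/mol too high.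

The other end of the path is next. There I find a reaction energy that comes to -110.2 kcal/mol in electronic energy between the minima at the two ends of the path at ωB97M-V/def2-TZVP//B3LYP-D3(BJ)/def2-SVP in the gas phase.

Now the structure at the top of the climb. It has a single imaginary frequency of 325i cm-1. Of the stretching of the two forming bonds in the imaginary mode, C7-C1 makes up 56%.

I go to the carbon-carbon contact. The optimised structure has C7-C1 at 2.38 Å at the transition state. The forecast of 2.20 Å for C7-C1 proved 0.18 Å too short.

The nitrogen-carbon contact comes next, with N4-C5 at 2.40 Å. The forecast of 2.45 Å for N4-C5 proved 0.05 Å too long, which counts as a hit.

For scale, I set beside these C7-C1 at 1.43 Å at the product end of the path and N4-C5 at 1.36 Å.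

Bond orders are my next check. By bond order is meant the Wiberg bond order in the IAO basis, by charge the IAO charge, at B3LYP-D3(BJ)/def2-SVP. The bond order of C7-C1 at the transition state, 0.20, and that of N4-C5, 0.20, are about the same. C7-N6 and C1-C5 are drawn as triple bonds in the partners. For those two I read C7-N6 with a bond order of 2.11 at the transition state and C1-C5 with a bond order of 2.64.

Then the charge between the partners. Partner A has given up 0.08 e of charge at the transition state, and partner B has taken up 0.08 e of charge at the transition state.

What about the course of the path? Along the path the bonds change in one stage. At the transition state, C7-C1 and N4-C5 are about equally far along.

How far have the forming bonds come? On average the two forming bonds stand at 15% of their change in bond order at the transition state. The blind forecast that the transition state would be early holds: the transition state is early.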